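`C1COC([C@@H:1]([O:2][CH:6]=[CH2:9])[CH:8]=[CH2:3])O1`

Start with the ring of atoms in which the bonds change: at the saddle point the reacting atoms C1, O2, C6, C9, C3 and C8 form a ring of six atoms, and its shape is a chair. Now look at what you are given, `C1COC([C@@H:1]([O:2][CH:6]=[CH2:9])[CH:8]=[CH2:3])O1`. C1 carries three things: a five-membered ring with two oxygen atoms in it, the vinyl group made of C8 and C3, and the oxygen O2. O2 in turn holds a second vinyl group, made of C6 and C9.

Which atoms are the loose ends? C9 and C3, the two terminal methylene carbons. In the step C9-C3 forms and O2-C1 breaks. What happens to the four bonds in between? C6-O2 rises to a double bond, and C1-C8 rises to a double bond. C9-C6 drops to a single bond, and C8-C3 drops to a single bond. You end with `C1COC(/[CH:1]=[CH:8]\[CH2:3][CH2:9][CH:6]=[O:2])O1`: an aldehyde at C6, and a new alkene between C1 and C8. The ring with the two oxygen atoms takes no part; it is the same on both sides.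

The saddle point and the minima on both sides were optimised at B3LYP-D3(BJ)/def2-SVP; every other level is a single point on those structures. How high is the barrier at the geometry's own level? What does each of the other levels give for it? A word on conventions: unless something else is named, an energy here is an electronic energy at B3LYP-D3(BJ)/def2-SVP in the gas phase, and a barrier is counted from the reactant at its lowest located minimum.

For the climb out of the reactant the calculation finds a barrier in electronic energy above the reactant at its lowest located minimum at B3LYP-D3(BJ)/def2-SVP in the gas phase that comes to 26.3 kcal/mol. For the whole step it comes to a reaction energy of -18.1 kcal/mol in electronic energy between the separate, relaxed molecules of the two sides at B3LYP-D3(BJ)/def2-SVP in the gas phase.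

What is the share of the dispersion term? Take it away and you have a barrier in electronic energy above the reactant at its lowest located minimum at B3LYP/def2-SVP//B3LYP-D3(BJ)/def2-SVP in the gas phase that comes to 29.4 kcal/mol. Said as a shift, at B3LYP-D3(BJ)/def2-SVP, in electronic energy, the D3(BJ) dispersion term lowers the barrier, counted from the reactant at its lowest located minimum, by 3.1 kcal/mol.

Next, another basis set. You then obtain a barrier in electronic energy above the reactant at its lowest located minimum at B3LYP/6-31G(d)//B3LYP-D3(BJ)/def2-SVP in the gas phase that comes to 27.3 kcal/mol. In electronic energy in the gas phase, the change from B3LYP-D3(BJ)/def2-SVP to B3LYP/6-31G(d)//B3LYP-D3(BJ)/def2-SVP moves the barrier, counted from the reactant at its lowest located minimum, by 1.0 kcal/mol, which counts as about the same.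

Now the next level by name. Here the single points yield a barrier in electronic energy above the reactant at its lowest located minimum at PBE0-D3(BJ)/def2-TZVP//B3LYP-D3(BJ)/def2-SVP in the gas phase that comes to 28.7 kcal/mol, beside a reaction energy of -17.6 kcal/mol in electronic energy between the separate, relaxed molecules of the two sides at PBE0-D3(BJ)/def2-TZVP//B3LYP-D3(BJ)/def2-SVP in the gas phase. In electronic energy in the gas phase, the change from B3LYP-D3(BJ)/def2-SVP to PBE0-D3(BJ)/def2-TZVP//B3LYP-D3(BJ)/def2-SVP raises the barrier, counted from the reactant at its lowest located minimum, by 2.3 kcal/mol.

Two levels remain. One of them has a barrier in electronic energy above the reactant at its lowest located minimum at ωB97X-D/6-311+G(d,p)//B3LYP-D3(BJ)/def2-SVP in the gas phase that comes to 31.8 kcal/mol. In electronic energy in the gas phase, the change from B3LYP-D3(BJ)/def2-SVP to ωB97X-D/6-311+G(d,p)//B3LYP-D3(BJ)/def2-SVP raises the barrier, counted from the reactant at its lowest located minimum, by 5.4 kcal/mol. The other has a barrier in electronic energy above the reactant at its lowest located minimum at ωB97M-V/def2-TZVP//B3LYP-D3(BJ)/def2-SVP in the gas phase that comes to 32.6 kcal/mol. In electronic energy in the gas phase, the change from B3LYP-D3(BJ)/def2-SVP to ωB97M-V/def2-TZVP//B3LYP-D3(BJ)/def2-SVP raises the barrier, counted from the reactant at its lowest located minimum, by 6.3 kcal/mol.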